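What sits at the reacting atoms in this step, and which bonds are new once the two molecules have become one?

Start with the groups on the reacting atoms in `C[C:6](C)=[S+:9][O-:5].O=[N+]([O-])c1cccc([C:7]#[CH:4])c1>>C[C:6]1(C)[S:9][O:5][C:7](c2cccc([N+](=O)[O-])c2)=[CH:4]1`. The step drawn here, read from left to right, is a 1,3-dipolar cycloaddition of a sulfine (a thiocarbonyl oxide) to an alkyne. Two molecules stand on the left. The sulfine has two methyl groups on C6, its carbon end, and its oxygen end is O5. The drawing gives S9 a positive formal charge and O5 a negative one. The other molecule is a terminal alkyne: C4 bears a hydrogen, and C7 bears a phenyl ring with a nitro group meta to the alkyne. The two alkyne carbons are therefore different as drawn, and the drawing pairs them with the sulfine's ends in one particular way. Two bonds form. C6-C4 joins the carbon bearing the two methyl groups to the carbon bearing the hydrogen, and O5-C7 joins the oxygen to the carbon bearing the aryl ring. C6-S9 drops to a single bond. C4-C7 is a triple bond on the left and a double bond on the right. The right side holds one molecule, with a ring of five atoms: C6, S9, O5, C7 and C4 in that order. Sulfur and oxygen are ring neighbours there, and neither carries a formal charge. C6 is now a saturated ring carbon. Every atom of the two starting molecules stands in the product, and no fragment leaves.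

For both reaction energies the reactant side's energy is taken off the product side's: a difference between the separate, relaxed molecules of the two sides; the geometries, the harmonic frequencies and the energies all come from one level, B3LYP-D3(BJ)/def2-SVP in the gas phase; the class is one in which two molecules become one. This step's reaction energy is -60.9 kcal/mol in electronic energy and -56.8 kcal/mol with zero-point energy: a correction of +4.1 kcal/mol. The correction is a change in zero-point energy, the energy that every vibration keeps even at absolute zero: where two molecules join, part of their translation and rotation turns into new vibrations, which add to the product side's zero-point energy. Taking every class together, over 22,029 computed steps in which two molecules become one, none larger than 28 non-hydrogen atoms, the middle one of the corrections is +4.5 kcal/mol; four in five stay between +3.4 kcal/mol and +5.6 kcal/mol; where no class is known, add 4.5 kcal/mol to the electronic reaction energy and keep a margin of 1.1 kcal/mol. That count is mostly of cycloadditions, though, and a whole class of any kind can lie outside its margin. The 679 steps counted for this class have their median correction at +4.3 kcal/mol, and four in five of the corrections lie between +3.8 kcal/mol and +4.8 kcal/mol; this step's own correction lies inside that range. With the class known, add 4.3 kcal/mol to a further step's electronic reaction energy to get the one with zero-point energy, with a margin of 0.5 kcal/mol (how far that range reaches from its median); the margins told here describe the correction's spread, not the reaction energy's accuracy. Worked on this step, the rule by the count of molecules gives -56.4 kcal/mol; computed: -56.8 kcal/mol; 0.4 kcal/mol apart, inside the count's margin of 1.1 kcal/mol. By the class's median, -60.9 kcal/mol plus 4.3 kcal/mol, the estimate for this step is -56.6 kcal/mol: a gap of 0.2 kcal/mol to the computed -56.8 kcal/mol, inside the class's margin of 0.5 kcal/mol; on this step the class's rule is the closer of the two. Oxidised sulfur needs a larger basis than def2-SVP. This step's electronic reaction energy is better taken from ωB97M-V/def2-TZVP, which on the same geometries gives -49.5 kcal/mol.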